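Student: How would you guess the barrier and the transition state of this step from the structures alone, and how does the guess compare with the calculation?

Tutor: Let me take you through one forecast, made from the drawings and nothing else. The step is `[H]/N=[C:5]([C:6](N)=O)/[C:9](C)=[C:4](\C)N>>C[C:9](=[C:5]=N)[C:4](C)(N)[C:6](N)=O`. In the reactant `[H]/N=[C:5]([C:6](N)=O)/[C:9](C)=[C:4](\C)N` the carboxamide carbon C6 is bonded to the imine carbon C5, and C5 is joined through C9 to C4, which carries an amino group and a methyl group. In the product `C[C:9](=[C:5]=N)[C:4](C)(N)[C:6](N)=O` the carboxamide carbon is attached to C4.

The forecaster thought at once of a shift of the carboxamide carbon from one end of a three-carbon unit to the other. The forecaster reasoned that the migrating carbon would have to be partly bonded to two atoms that a third atom separates. It reasoned that orbital overlap in such a bridged arrangement should be poor, so that the barrier should be costly. The forecaster pictured some relief from the carbonyl group, which it thought could take up electron density in the bridge. It expected further help from the amino group on the receiving carbon and from the imine nitrogen, which it thought could accommodate the electrons released by the departing carbon. Even with that help the forecaster expected a demanding climb. For the geometry, the forecaster pictured the migrating carbon roughly equidistant from its old and new partners, with the forming bond expected to be the slightly longer one. The forecaster judged that both partial bonds would be about midway in their change, and it concluded that the transition state should be called central.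

Now to the calculation, starting with the geometry. At the saddle point the reacting atoms C6, C5, C9 and C4 make up a ring of four atoms. The old link starts from C6-C5 measuring 1.54 Å at the reactant end of the path, and the optimised saddle point has C6-C5 measuring 1.99 Å at the transition state. For this bond, the forecast of 2.02 Å for C6-C5 was 0.03 Å too long, which counts as a hit. The new link appears as C6-C4 measuring 2.19 Å, on its way to C6-C4 measuring 1.55 Å at the product end of the path. The blind forecast of 2.12 Å for C6-C4 at the transition state was 0.07 Å too short, which counts as a hit.

Distances are one way to look at the bridge, and bond orders are another. A word on terms: by bond order is meant the Wiberg bond order in the IAO basis, by charge the IAO charge, at B3LYP-D3(BJ)/def2-SVP. In the computed structure C6-C5 has covered 55% of the way to its product bond order at the transition state, while C6-C4 has covered 33% of the way to its product bond order. Furthermore, on average the two forming and breaking bonds stand at 44% of their change in bond order. On the question of where the saddle point lies, the blind forecast that the transition state would be central holds: the transition state is central.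

That leaves the height of the climb. As a convention, what follows is electronic energy at ωB97M-V/def2-TZVP on geometries from B3LYP-D3(BJ)/def2-SVP in the gas phase wherever nothing else is named, with each barrier counted from the minimum at the reactant end of the path. The calculation finds a 74.3 kcal/mol barrier in electronic energy above the minimum at the reactant end of the path at ωB97M-V/def2-TZVP//B3LYP-D3(BJ)/def2-SVP in the gas phase. Against that number, the blind forecast of 47.0 kcal/mol for the barrier in electronic energy above the minimum at the reactant end of the path at ωB97M-V/def2-TZVP//B3LYP-D3(BJ)/def2-SVP in the gas phase was 27.3 kcal/mol too low.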